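The first reaction, `C/[CH:2]=[CH:15]/[C:12](O)(O)[CH:7]=[CH2:13]>>C[C:2]#[CH:15].O[C:12](O)=[CH:7][CH3:13]`, and the second reaction, `[H]/N=[CH:1]/[CH:9](C)[C:3](=[O:10])[N:8](C)O>>C[CH:9]=[C:3]=[O:10].[H]/N=[CH:1]/[N:8](C)O`, each begin from one open-chain molecule and end as two molecules. Neither reactant holds a ring, and neither does any product. Every atom on the left of each arrow stands again on the right, shared out between the two products.

What goes in for the first reaction is `C/[CH:2]=[CH:15]/[C:12](O)(O)[CH:7]=[CH2:13]`, a straight chain of six carbon atoms. C12 stands in the interior of the chain and carries two hydroxyl groups, and its other two neighbours are C15 and C7. On the C15 side lies a propenyl group: C15 is double-bonded to C2, and C2 bears H2 and a methyl group. On the C7 side lies a vinyl group: C7 is double-bonded to C13, a methylene end.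

The hydrogen comes next. H2 moves along the chain from C2 to C13: H2-C2 breaks and C13-H2 forms. In the same step C12-C15 breaks, which cuts the chain into two three-carbon fragments.

The double bonds change place. C2-C15 rises to a triple bond, and these two carbons leave with the methyl group as the alkyne `C[C:2]#[CH:15]`. C12-C7 rises to a double bond and C13-C7 drops to a single bond, which gives `O[C:12](O)=[CH:7][CH3:13]`. In that product C12 still bears its two hydroxyl groups and now has a double bond to C7, while C13, the former methylene end, has become a methyl group with H2 as its third hydrogen.

Of the six bonds that change, one forms, two break and three change order. At the transition state the reacting atoms form a ring of six atoms: C13, H2, C2, C15, C12, C7 and back to C13. What stands at the end and was absent at the start is a triple bond, a carbon with two hydroxyl groups on a double bond, and a second methyl group.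

All barriers here stand at ωB97M-V/def2-TZVP on geometries from B3LYP-D3(BJ)/def2-SVP in the gas phase; each barrier is counted from the minimum at the reactant end of the path. Temperature 298.15 K; zero-point and thermal terms from a frequency calculation at B3LYP-D3(BJ)/def2-SVP.

The first reaction's barrier in kcal/mol: electronic energy 69.1; with zero-point energy 64.6; enthalpy 64.5; free energy (harmonic, 1 atm) 65.1; free energy (low modes after Grimme, 1 M) 64.9.

The second reaction starts from `[H]/N=[CH:1]/[CH:9](C)[C:3](=[O:10])[N:8](C)O`, a molecule built around C9, which bears one hydrogen and a methyl group. On one side C9 is bonded to C1, the carbon of an imine whose nitrogen carries a hydrogen. On the other side C9 is bonded to C3, a carbonyl carbon with O10 as its oxygen. C3 is bonded in turn to N8, which bears a methyl group and a hydroxyl group, and C3, O10 and N8 make up an amide.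

The atom that moves here is a nitrogen. N8 goes from C3 to C1, taking its methyl and hydroxyl groups along: N8-C3 breaks and N8-C1 forms. In the same step C9-C1 breaks, which parts the chain between the imine carbon and the carbon bearing the methyl group. C9-C3 rises to a double bond.

Two products leave. C9, C3 and O10 end as the ketene `C[CH:9]=[C:3]=[O:10]`, in which C3 has a double bond to C9 and a double bond to O10, and the methyl group stays on C9. The double bond to O10 stands on both sides of the arrow. C1, its imine nitrogen and N8 end as `[H]/N=[CH:1]/[N:8](C)O`, with a carbon double-bonded to one nitrogen and single-bonded to another.

One bond forms and two break. At the transition state four of the named atoms, C1, C9, C3 and N8, form a ring, and O10 lies outside it. Every bond to hydrogen in the reactant stands again in the products.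

The barrier of the second reaction, kind by kind, in kcal/mol: 67.9 (electronic energy), 65.2 (with zero-point energy), 64.9 (enthalpy), 65.9 (free energy, harmonic, 1 atm), 65.8 (free energy, low modes after Grimme, 1 M).

From 1 atm to 1 M neither free-energy barrier moves: in each reaction one species becomes one saddle point. Apart from the standard state, the last step moves the first reaction's barrier by -0.2 and the second's by -0.1 kcal/mol: the low modes' treatment after Grimme.

The two drawings share a plan. In each, one atom travels from one carbon to another within the chain, and a carbon-carbon bond breaks between those two carbons. In each, the carbon that the traveller leaves ends in a product with a new multiple bond between carbons: the alkyne in one drawing, the ketene in the other. The remaining product in each holds a carbon bonded to two atoms other than carbon, two oxygens in one drawing and two nitrogens in the other.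

They part in what travels. In one drawing it is a single hydrogen, in the other a nitrogen with a methyl group and a hydroxyl group on it. The rings at the two transition states differ in size as well, six atoms in one and four in the other.

They part in their atoms and groups too. The first reactant holds carbon, hydrogen and oxygen alone, with two carbon-carbon double bonds; the second reactant holds nitrogen as well, with a carbon-nitrogen double bond and a carbonyl group. The two hydroxyl groups of the first reactant share one carbon, and the one hydroxyl group of the second reactant sits on nitrogen. Much else differs between the two molecules besides.

With the two drawings side by side, one or more of the bonds that form or break in the first reaction end at a hydrogen atom, in the second reaction none does; both start from one molecule and end as more than one; the two are paired because their electronic barriers lie within 5.0 kcal/mol, their heavy atoms within three, they share no molecule and are not of one class.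

In electronic energy the first reaction's barrier is the higher by 1.2 kcal/mol; in free energy (low modes after Grimme, 1 M) the two lie within 1.0 kcal/mol of each other: the gap has closed to within that mark. Step by step, the first reaction's barrier less the second's changes by -1.8 with zero-point energy, by +0.2 on the way to enthalpy, by -0.4 on the way to free energy and by -0.1 kcal/mol in the last step: together -2.1 kcal/mol, from +1.2 kcal/mol in electronic energy to -0.9 kcal/mol in free energy (low modes after Grimme, 1 M); a plus raises the first reaction's barrier against the second's. The largest of the four parts is that of zero-point energy; that step leads in 81 of every 100 pairs of this kind (a hydrogen at the changing bonds in one reaction alone; both from one molecule to more than one) drawn as this one is, computed alike, in which one step leads at all. Zero-point energy shifts the first reaction's barrier by -4.5 and the second reaction's by -2.7 kcal/mol; 1.8 kcal/mol lies between the two steps, and the lower one is the first reaction's.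

H2-C2, the bond that breaks on the alkyne side, joins H2 to the alkene carbon beside the methyl group. The first reaction has ten modes above 2,500 cm-1 in the reactant and nine at the saddle point; the second has ten and ten; in both the first count equals the number of bonds to hydrogen atoms; H2-C2, the one bond to hydrogen that breaks in the first reaction, stands beside one such mode that is missing at its saddle point; the second reaction has no bond to hydrogen that breaks and keeps every such mode. Taking the stretches of the bonds to hydrogen apart from everything else, the modes above 2,500 cm-1 move the first reaction's barrier by -4.4 and the second's by +0.2 kcal/mol: the first reaction's part is the lower by 4.6 kcal/mol; all other modes together move the first's by -0.1 and the second's by -2.9 kcal/mol.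

For our pair, with a hydrogen passing from carbon to carbon in the first reaction, the zero-point step is the lower where a hydrogen is among the atoms whose bonds form or break, as in 82 of 100 pairs of this kind; here every pair of the kind is counted, whichever step leads, and only the two zero-point steps are compared. The modes above 2,500 cm-1 are the stretches of the bonds to hydrogen; in the first reaction the hydrogen whose bond breaks has no such stretch at the saddle point, and that stretch's zero-point energy comes off the barrier; all other modes together take back 2.8 kcal/mol of the 4.6 kcal/mol that the modes above 2,500 cm-1 put between the two zero-point steps.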